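Let us put the step on the board: `[O:5]([C@@:7](C1CCC2[C@](C=1)([C@@H](C)CCC=2)C)([CH2:3]O)C)[C:8](C)=[O:2]>>[O:5]=[C:8](C)[OH:2].C1=C(/[C:7](=[CH:3]\O)C)CCC2=CCC[C@H](C)[C@@]12C`. The forecaster's first thought on seeing these structures was that cleavage of the carbon-oxygen bond should run ahead of proton transfer.

Read left to right, the step is a loss of acetic acid from an acetate.

We can read the drawing together before we go on with that thought. In the reactant C7 carries a methyl group, the acetate oxygen O5, the carbon C3 and a carbon of a ring alkene. C3 carries H3 and a hydroxyl group, and C8 is the acetate carbon, with O2 as its carbonyl oxygen. Between the two sides, O5-C7 breaks, C3-H3 breaks and O2-H3 forms. C7-C3 rises to a double bond, C8-O5 turns into a double bond and C8-O2 falls to a single bond.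

The forecaster reasoned that C7 would carry substantial cationic character and that the acetate would carry negative charge in a tight ion pair. It judged that a tertiary centre beside the ring alkene should spread that charge allylically. That should bring the barrier clearly below that of a simple tertiary acetate. Inductive withdrawal by the hydroxyl group on C3 was thought to destabilise the positive charge slightly. The forecaster argued that the gas phase would give no help to charge separation, and it judged that these penalties should partly offset the allylic gain. From that balance the forecaster inferred a figure for the barrier. The proton should stay closer to its carbon at the transition state. It should be well stretched from its normal length all the same. The forecaster assumed that the acetate oxygen would be basic enough to pull strongly on it. From this it guessed one length for C3-H3 and one for O2-H3.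

Now to the calculation. For the energies, gas-phase electronic energy is meant, measured from the minimum on the reactant side. Both energies and geometries were produced by OrbMol v2 (a neural network potential). The potential was built to copy ωB97M-V/def2-TZVPD. The electronic energies were corrected by a small network trained on similar steps at the potential's target DFT level.

Across the step we have a 2.8 kcal/mol reaction energy from the first minimum to the last, the products lying together as one complex. The climb itself comes out as a barrier of 49.4 kcal/mol. The blind forecast of 37.0 kcal/mol for the barrier was 12.4 kcal/mol too low. The barrier comes from one initial conformer.

Take the bond to the acetate oxygen. The reactant has O5-C7 at 1.45 Å at the start of the path, and the saddle point has O5-C7 measuring 2.23 Å in the transition structure.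

The bond orders are of Wiberg's kind, by GFN2-xTB. For the bond just named, the computation finds a bond order of 0.18 for O5-C7 in the transition structure. Around C8 the two oxygens show a bond order of 1.41 for C8-O2 and a bond order of 1.51 for C8-O5. On the carbon side we have a bond order of 1.27 for C7-C3.

Now the hydrogen H3. Its bond to carbon shows a bond order of 0.56 for C3-H3. The reactant has C3-H3 measuring 1.09 Å in the path's first minimum, and the saddle point has C3-H3 measuring 1.24 Å at the transition state. The forecast of 1.26 Å for C3-H3 ended up 0.02 Å too long.

On the oxygen side we find a bond order of 0.26 for O2-H3. The product has O2-H3 measuring 0.98 Å at the product end of the path, and the saddle point has an O2-H3 length of 1.44 Å in the transition structure. The forecast of 1.37 Å for O2-H3 lay 0.07 Å too short. Electronic energies include no zero-point energy, and a hydrogen moves in this step.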